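Question: for the addition of `C=C(C)[C:8]#[N:2]` to `[H]/N=[C:6](\C)[NH2:9]`, which gives `[H]/N=C(C)/N=C(\N)C(=C)C`, how high is the barrier, how long are the two forming bonds at the saddle point, and where does that saddle point stand between the two sides?

The forecaster thought at once of a nitrile placed into the bond between the amidine carbon and its amino group. Read off the drawn structures, the bookkeeping is this: N9-C8 forms, C6-N2 forms, and C6-N9 breaks. The reacting atoms C6, N9, C8 and N2 form a ring of four atoms at the transition state.

The forecaster reasoned that a ring of four centres would offer poor orbital continuity. It expected that the nitrile would have to bend away from linearity, and that the amidine would give up the conjugation of its amino lone pair with the imine double bond. The forecaster assumed that nothing would help the exchange, neither a catalyst nor a proton relay. On the barrier it therefore expected a high value.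

Some relief was expected from the lone pair on the amino nitrogen, which the forecaster pictured attacking the nitrile carbon as a nucleophile. The forecaster judged the nitrile nitrogen to be a poor nucleophile, and it judged the amidine carbon to be only a moderate electrophile. From this the forecaster inferred that the bond from the amino nitrogen to the nitrile carbon should be close to a single bond in length at the saddle point. The second new bond, it reasoned, should be the longer of the two.

The forecaster thought the product would be about level in energy with the reactants or a little below them. A saddle point that is central was the guess that it drew from this.

Bond orders (Wiberg, IAO basis) and IAO charges are ours, at B3LYP-D3(BJ)/def2-SVP on the geometries of the RGD1 data set. The saddle point and the energies are that set's own: electronic energies at B3LYP-D3/TZVP in the gas phase, each side as the set optimised it, each molecule on its own. The set assigned the saddle point to this reaction with a trained classifier, and it reports no path followed from it at a DFT level.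

Geometry comes before energy. In the optimised saddle point the amino nitrogen and the nitrile carbon give N9-C8 at 1.51 Å at the transition state. The forecast of 1.55 Å for N9-C8 came out 0.04 Å too long, which counts as a hit. The other new contact of the ring is C6-N2 at 1.83 Å. For this second distance, the forecast of 1.75 Å for C6-N2 came out 0.08 Å too short, which counts as a hit. The bond that breaks appears as C6-N9 at 1.66 Å.

The bond orders describe the same picture in another measure. The ring holds N9-C8 with a bond order of 0.86 and C6-N2 with a bond order of 0.51. The breaking bond is C6-N9 with a bond order of 0.68, and the former triple bond is C8-N2 with a bond order of 1.95. Expressed as shares of each bond's change, N9-C8 stands at 72% of its change in bond order, and C6-N2 stands at 45% of its change in bond order. C6-N9 stands at 41% of its change in bond order. At the transition state, N9-C8 is further along than C6-N9. The calculation also yields a synchronicity of 0.82 at the transition state. On average the three forming and breaking bonds stand at 53% of their change in bond order at the transition state. As to the position of the saddle point between the two sides, the blind forecast that the transition state would be central holds: this is a central transition state.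

Now the energies. Between reactants and product the calculation finds a reaction energy of -13.9 kcal/mol. At this level, the product lies further below the separate reactants than the forecaster expected. The back reaction has a reverse barrier above the product that comes to 73.4 kcal/mol. In the forward direction the saddle point means a barrier of 59.4 kcal/mol above the separate reactants. The blind forecast of 50.0 kcal/mol for the barrier came out 9.4 kcal/mol too low.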